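How high is the barrier for this step? The answer begins with the drawing: `CC1CCN(C[C@@H]([OH:2])[C@]23CC[C@H](C[C:4]2=[O:8])C3(C)C)CC1.[IrH+:5]<-1<-2<-3<-4<-5([O:7]CC[NH:3]5C)<-[cH]5[cH]4[cH]3[cH]1[cH-]25>>CC1CCN(C[C@@H]([OH:2])[C@]23CC[C@H](C[C@@H:4]2[OH:8])C3(C)C)CC1.[Ir+:5]1<-2<-3<-4<-5([N:3](C)CC[O:7]1)<-[cH-]1[cH]2[cH]5[cH]3[cH]41`

The step is the reduction of a carbonyl group by an iridium hydride and the amine bound beside it. As drawn, C4-H5 and O8-H3 form, and Ir5-H5 and N3-H3 break. The neural network potential OrbMol v2 supplied both geometries and energies. In the starting complex Ir5 carries cyclopentadienyl and an amino alkoxide. On the metal, Ir5 carries H5, while N3 carries H3 and a methyl group, and a carbon chain links N3 to O7. The ketone carbon C4 carries O8 and sits in a bicycle with a gem-dimethyl bridge, beside a ring carbon that bears the side chain with the hydroxyl hydrogen H2 and a piperidine ring. The whole is neutral, as the charges drawn on the metal and on its ring cancel. The two drawn molecules form a single complex at the start and at the end.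

The forecaster had the structures, the type of step, the method and a remark on the start, but no number. The forecaster reasoned that a saturated metal hydride left the ketone no need to reach the metal, so the reduction had to happen at the ligand periphery, with H5 going to C4 as a hydride and the acidic H3 going to O8. It pictured a concerted but asynchronous path in which the hydride led and the proton followed with little delay. It judged O7 a strong donor that made the metal electron rich, aiding hydride delivery, and that, along with the amide at N3, stabilised the product. The unsubstituted ring looked too small to press on the ketone, but C4 sat in a rigid bicycle beside a quaternary bridgehead, and this crowding was taken to raise the barrier above that of an open ketone. The side-chain hydroxyl and the piperidine nitrogen seemed likely to stabilise the start and the saddle point about equally, leaving little net effect. The bonds lost and the bonds gained looked almost balanced, which pointed to a step slightly uphill, and with a hydride-led path H5 was placed about midway between metal and carbon.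

The calculation comes next, beginning with the hydrogen that leaves the metal. At the transition state the hydride lies nearer to carbon than to the metal but still bridges both, and the proton is on the move. Ir5-H5 is 1.58 Å at the start and 1.87 Å in the transition structure, and for Ir5-H5 at the saddle point the guess was 1.73 Å, 0.14 Å too short. C4-H5 is 1.25 Å in the transition state and 1.09 Å at the end, and for C4-H5 at the saddle the guess stood at 1.55 Å, 0.30 Å too long. The proton comes next. At the start N3-H3 is 1.02 Å, at the saddle point 1.18 Å. No length is given for O8-H3 at the saddle point, where the method is less certain. O8-H3 is 0.97 Å at the end. The carbonyl group and the chelate follow. O8-C4 goes from 1.21 Å at the start to 1.32 Å at the saddle point and to 1.42 Å at the end. Ir5-N3 passes from 2.12 Å through 2.08 Å at the transition state to 1.94 Å, and Ir5-O7 moves from 2.07 Å through 2.02 Å in the transition state to 1.97 Å. The angle Ir5-H5-C4 is 148° at the saddle. One contact remains, from the side chain to the oxygen on the metal. H2···O7 comes to 1.8 Å at the saddle point, against 1.7 Å at the start and 3.0 Å at the end.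

The energies come last, and they settle the question. OrbMol v2 approximates ωB97M-V/def2-TZVPD; a small network taught at that level on similar steps corrected the electronic energies. The electronic energies include no zero-point energy, and a hydrogen moves in this step. The zero is the first minimum, with gas-phase electronic energy. The answer is a 22.2 kcal/mol barrier. The barrier counts from one arrangement and conformer of the partners, and a lower one may exist. The guess for the barrier, 13.0 kcal/mol, lay 9.2 kcal/mol too low. The end lies 5.1 kcal/mol above the start, and for the end minus the start the forecast was 2.0 kcal/mol, 3.1 kcal/mol too low. The end then faces a return barrier of 17.1 kcal/mol.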